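In `Br[C:6](=[CH2:9])[CH:3]=[O:2].C1C[CH:4]=[CH:8]O1>>Br[C:6]1=[CH:3][O:2][C@H:8]2OCC[C@H:4]2[CH2:9]1`, the bonds that have to be made are C9-C4 and O2-C8; the four other bonds that change keep their atoms joined and change their order. As drawn, from left to right, this step is a hetero-Diels-Alder reaction of a heterodiene with an alkene. The heterodiene is `[CH2:9]=[C:6](Br)[CH:3]=[O:2]`, an aldehyde with a bromine atom on C6, the carbon joined to the carbonyl carbon C3. C6 also carries the methylene end C9 through a double bond, and the chain O2, C3, C6, C9 therefore holds two double bonds joined by the single bond C3-C6. The alkene is `[CH:4]1=[CH:8]OCC1`, a dihydrofuran: a five-membered ring with the double bond C4-C8 inside it. C8 bears the ring oxygen and one hydrogen, and C4 bears a ring methylene group and one hydrogen. The methylene end C9 bonds to C4, and the carbonyl oxygen O2 bonds to C8. C3-O2 drops to a single bond, C9-C6 drops to a single bond, and C4-C8 drops to a single bond, while C6-C3 rises to a double bond. The transition state is endo, and its reacting atoms form a ring of six atoms. The product `Br[C:6]1=[CH:3][O:2][C@H:8]2OCC[C@H:4]2[CH2:9]1` holds a new six-membered ring of O2, C3, C6, C9, C4 and C8, fused to the five-membered ring through C4-C8. C8 now bears two oxygen atoms, O2 and the ring oxygen, and C4 bears C9. The bromine atom stands on C6 of the new double bond, and C3 of that bond carries O2. C4 and C8 are stereocentres as drawn. Both barriers are electronic energies in the gas phase, counted from the separated molecules, on geometries from B3LYP-D3(BJ)/def2-SVP. The barrier of this step: 14.9 kcal/mol at B3LYP/def2-SVP; 6.2 kcal/mol at B3LYP-D3(BJ)/def2-SVP; the move, -8.7 kcal/mol. The 153 steps of its class computed alike show -7.4 kcal/mol in the median for that change, eight of ten between -8.5 kcal/mol and -6.5 kcal/mol: this step lies under the lower end of that span. The barrier at B3LYP/def2-SVP with the class's median added came within 1.1 kcal/mol of the barrier at B3LYP-D3(BJ)/def2-SVP in eight of ten or more of these steps: allow for as much on a next step of the class. For this step the sum did not come within the allowance: 7.5 kcal/mol, 1.3 kcal/mol from its barrier at B3LYP-D3(BJ)/def2-SVP.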